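`COc1ccccc1[CH2:3][CH2:1][S@@:9](C)=[O:8]>>COc1ccccc1[CH:3]=[CH2:1].C[S:9][OH:8]`

`C[S@@:9](=[O:8])[CH2:1][CH2:3]c1ccoc1>>C[S:9][OH:8].c1cc([CH:3]=[CH2:1])co1`

The two reactions drawn here belong to one class: read from left to right, each is a sulfoxide syn elimination.

What stays the same in both reactions is the reacting chain. S9 is a sulfoxide sulfur that carries a methyl group and a doubly bonded O8, and it is bonded to the methylene carbon C1. C1 is bonded in turn to C3, and C3 carries H3 and a ring. In the 2-methoxyphenyl member and the 3-furyl member alike, H3-O8 forms, H3-C3 breaks, C1-S9 breaks, and C3-C1 rises to a double bond.

The one group that is changed is the ring on C3, so it sits directly on a reacting atom, the carbon that gives up H3. In the 2-methoxyphenyl member, C3 is bonded to a benzene ring with a methoxy group on the ring carbon next to the point of attachment. In the 3-furyl member, C3 is bonded to a five-membered furan ring, at a ring carbon separated from the ring oxygen by one further ring carbon.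

Each reaction gives two products: the alkene that bears the ring on C3, and a small molecule in which S9 keeps its methyl group and is singly bonded to O8, which carries the former H3.

The kind of energy and the level stay the same throughout: electronic energy, at B3LYP-D3(BJ)/def2-SVP; for either member a barrier is the height above the reactant at its lowest located minimum; at 1.0 kcal/mol or less a gap counts as too close to call; the energies in both media rest on the geometries optimised in the gas phase.

The barriers in the gas phase are 25.2 kcal/mol for the 2-methoxyphenyl member and 24.1 kcal/mol for the 3-furyl member; the 3-furyl member's is the lower by 1.1 kcal/mol.

For the 2-methoxyphenyl member the barrier in a conductor-like polarizable continuum model of acetonitrile is 26.9 kcal/mol, for the 3-furyl member it is 26.3 kcal/mol: 0.6 kcal/mol apart, and so too close to call.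

The 2-methoxyphenyl member's barrier moves by +1.7 kcal/mol from the gas phase to the conductor-like model of acetonitrile, the 3-furyl member's by +2.2 kcal/mol; the 3-furyl member's barrier less the 2-methoxyphenyl member's makes a gap of -1.1 kcal/mol before the change and of -0.6 kcal/mol after, a move of 0.5 kcal/mol.

With 74 pairs of 69 reactions of this class counted, the median size of a barrier's move is 1.8 kcal/mol, that of a gap's move 0.5 kcal/mol; 1.5 kcal/mol or less holds for eight of ten gaps; of the 59 pairs whose gap is called in the gas phase, the order is kept in the conductor-like model of acetonitrile by 53, turned round by 2 and too close to call for 4; the count holds this pair too.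

For a further pair of this class, the gap in the gas phase carries over to the conductor-like model of acetonitrile as it is, within 1.5 kcal/mol in eight cases of ten; a single barrier is another matter: its median move, 1.8 kcal/mol, is at least twice the gap's, 0.5 kcal/mol; how true the continuum model is lies outside these numbers.

This pair's gap moves by 0.5 kcal/mol, within the 1.5 kcal/mol that eight of ten keep; and the order that is called in the gas phase cannot be called in the conductor-like model of acetonitrile.

How often such an estimate holds was counted on some computed cases of the class; for further cases it may hold less often.

Outside that comparison, on the same geometries, the more reliable ωB97M-V/def2-TZVP gives gas-phase barriers of 36.6 kcal/mol for the 2-methoxyphenyl member and 35.4 kcal/mol for the 3-furyl member.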